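The question: which bonds change in `C1CC1/[CH:5]=[S+:4]/[O-:2].FC(F)(F)[C:6]#[CH:1]>>FC(F)(F)[C:6]1=[CH:1][C@@H:5](C2CC2)[S:4][O:2]1`, and how high is the barrier of this step?

Start with the groups on the reacting atoms. In `[O-:2]/[S+:4]=[CH:5]/C1CC1` a cyclopropyl group sits on C5, and C5 also carries one hydrogen. C5 is doubly bonded to S4, and S4 carries O2. As drawn, S4 bears a formal positive charge and O2 a formal negative charge. These three atoms make a chain with a carbon at one end and an oxygen at the other. In `[CH:1]#[C:6]C(F)(F)F` the triple bond runs between C1 and C6. C1 is the terminal carbon and carries a hydrogen, and C6 carries the trifluoromethyl group.

Which end of the chain meets which end of the triple bond? The drawn product answers that: in `FC(F)(F)[C:6]1=[CH:1][C@@H:5](C2CC2)[S:4][O:2]1` C5 is bonded to C1, and O2 is bonded to C6. The cyclopropyl group therefore stands on the carbon bonded to sulfur, and the trifluoromethyl group on the carbon bonded to oxygen. Two bonds form, C5-C1 and O2-C6, in the same step. C5-S4 drops to a single bond, and C1 and C6 remain joined by a double bond. The formal charges on S4 and O2 are gone as drawn. C5 now holds hydrogen, the cyclopropyl group, S4 and C1, and it is a stereocentre drawn in one configuration. The product is a five-membered ring of one sulfur, one oxygen and three carbons. At the saddle point the reacting atoms O2, S4, C5, C1 and C6 form a ring of five atoms.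

Each number in a solvent rests on single points at the gas-phase geometries, in electronic energy at B3LYP-D3(BJ)/def2-SVP, and is set against the gas phase; the barrier is counted from the complex of the two partners; up to 0.5 kcal/mol counts as about the same.

For this step the calculation finds a barrier of 13.0 kcal/mol in the gas phase.

Acetonitrile raises the barrier by 1.5 kcal/mol in the conductor-like model and raises it by 0.8 kcal/mol in SMD.

Toluene raises the barrier by 0.8 kcal/mol in the conductor-like model and raises it by 0.2 kcal/mol in SMD: the second counts as about the same as in the gas phase.

Of the two solvents in the conductor-like model, acetonitrile gives the higher barrier, by 0.7 kcal/mol.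

Charges are IAO charges.

The labelled atoms are O2, S4 and C5 of the one partner and C1 and C6 of the other; at them C5-C1 and O2-C6 form, C5-S4 drops to a single bond, and C1-C6 goes from triple to double as drawn.

At the transition state the labelled atoms bear 0.39 e less charge, signs aside, than at the reactant end of the path.

Of every 100 steps computed alike whose labelled atoms bear over 0.10 e less charge, signs aside, at the transition state, acetonitrile in the conductor-like model lowers the barrier in 31, leaves it about the same in 36 and raises it in 33: this step is one of the 33 with the higher barrier; in SMD acetonitrile raises this step's barrier. Oxidised sulfur needs a larger basis than def2-SVP. With the geometries unchanged, a better level, ωB97M-V/def2-TZVP, gives this step a gas-phase barrier of 20.2 kcal/mol.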